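Which groups sit on the reacting atoms, and which sit next to them? You can read that off the reaction as drawn: `COC(=O)[C@:4]12[C@@](C)(C=O)C[C@H:8]([CH:9]=[CH:5]1)[O:1][C:7]2=O>>COC(=O)[C:4]1=[CH:5][CH:9]=[CH:8]C[C@]1(C)C=O.O=[C:7]=[O:1]`.

As drawn, from left to right, this step is a retro-Diels-Alder loss of carbon dioxide from the bicyclic adduct of a 2-pyrone and an alkene.

Take the left side, where there is one molecule. What is on C4? C4 carries a methyl ester group, and its other three bonds are to C5, to C7 and to a ring carbon that bears a methyl group and a formyl group. What is on C8? C8 carries one hydrogen and is bonded to O1, to C9 and to a methylene carbon, and that methylene carbon is bonded in turn to the carbon with the methyl and formyl groups. C5 and C9 each carry one hydrogen and are joined by a carbon-carbon double bond. C7 bears a doubly bonded oxygen, and O1 and C7 are the bridge between C8 and C4.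

What stands on the right? You find two molecules. One is carbon dioxide, `O=[C:7]=[O:1]`, which holds C7 and O1. The other is `COC(=O)C1=CC=CC[C@]1(C)C=O`, a six-membered carbon ring with two double bonds.

Which bonds are gone? Two break: C4-C7 and C8-O1. Which are new? No two atoms that stand apart on the left are joined on the right. C4-C5 rises to a double bond, C9-C8 rises to a double bond and O1-C7 rises to a double bond, while C5-C9 drops to a single bond.

The comparison is of electronic energies in the gas phase; each reaction energy is taken between the separate, relaxed molecules of the two sides; both levels are run on one set of geometries, from B3LYP-D3(BJ)/def2-SVP. This step's reaction energy reads -10.5 kcal/mol at B3LYP-D3(BJ)/def2-SVP and -8.3 kcal/mol at ωB97M-V/def2-TZVP; the shift is +2.2 kcal/mol. Within the class, over 384 counted steps, the same change of level shifts the reaction energy by +1.5 kcal/mol in the median, by +0.7 kcal/mol to +2.7 kcal/mol in eight of ten; this step is among those counted and lies inside that span. For a further step in this class, add 1.5 kcal/mol to its reaction energy at B3LYP-D3(BJ)/def2-SVP to estimate the one at ωB97M-V/def2-TZVP, allowing 1.2 kcal/mol, that span's farthest reach from its median; what the margin covers is the shift's spread among the counted steps, not the error of either level. This step by the rule: -10.5 kcal/mol plus 1.5 kcal/mol comes to -9.0 kcal/mol; the calculation at ωB97M-V/def2-TZVP has -8.3 kcal/mol, 0.7 kcal/mol away, inside the margin.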